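`O=c1o[cH:8][cH:2][cH:9][c:5]1C(F)(F)F.[CH:7]#[CH:3]>>O=C1O[C@H:8]2[CH:2]=[CH:9][C@:5]1(C(F)(F)F)[CH:7]=[CH:3]2`

`O=c1o[cH:8][cH:2][cH:9][c:5]1C(F)(F)F.c1coc([C:3]#[CH:7])c1>>O=C1O[C@@H:8]2[CH:2]=[CH:9][C@@:5]1(C(F)(F)F)[CH:7]=[C:3]2c1ccco1`

Read from left to right, both reactions drawn here are of one class: each is a Diels-Alder reaction of a 2-pyrone with an alkyne.

The hydrogen member and the 2-furyl member differ at one position, the group on C3 of the alkyne: a hydrogen atom in the hydrogen member, a 2-furyl group in the 2-furyl member. The 2-furyl group is a five-membered ring of four carbons and one oxygen. Its ring carbon next to the oxygen is bonded to C3. C7 carries a hydrogen atom in both alkynes.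

The other partner is common to both members: a pyrone, a six-membered ring of five carbons and one oxygen, with a carbonyl group next to the ring oxygen. The trifluoromethyl group stands on C5, beside the carbonyl carbon. C8 is bonded to the ring oxygen, and C8, C2 and C9 each carry a hydrogen atom. The atoms C5, C9, C2 and C8 make up the diene.

Two bonds form, C5-C7 and C8-C3, and none breaks as drawn. In the same step C2-C8 and C5-C9 each drop to a single bond, C9-C2 rises to a double bond, and C7-C3, triple in the alkyne, is a double bond in the product. The changed group therefore sits directly on a reacting atom, C3, which gains the bond to C8.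

Each product is a bridged bicyclic lactone with C5 and C8 as bridgeheads. Three bridges link them: C9 and C2, C7 and C3, and the carbonyl carbon with the ring oxygen.

One set of geometries, from B3LYP-D3(BJ)/def2-SVP, serves both levels; either member's barrier starts from the separated molecules; every barrier below is an electronic energy in the gas phase; a gap is called only where it is larger than 1.0 kcal/mol.

For the hydrogen member the barrier at M06-2X/def2-TZVP is 22.0 kcal/mol, for the 2-furyl member it is 21.2 kcal/mol; with 0.8 kcal/mol between the two, the barriers are too close to call.

The hydrogen member's barrier stands at 22.2 kcal/mol and the 2-furyl member's at 20.8 kcal/mol at ωB97M-V/def2-TZVP; the gap is 1.4 kcal/mol, and the lower barrier is the 2-furyl member's.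

The change from M06-2X/def2-TZVP to ωB97M-V/def2-TZVP moves the hydrogen member's barrier by +0.2 kcal/mol and the 2-furyl member's by -0.4 kcal/mol; the 2-furyl member's barrier less the hydrogen member's makes a gap of -0.8 kcal/mol before the change and of -1.4 kcal/mol after, a move of 0.6 kcal/mol.

Taking the counted pairs of the class together, 533 pairs of 315 reactions, barriers move by 0.5 kcal/mol in the median, gaps by 0.3 kcal/mol, each taken without its sign; in eight of ten pairs the gap moves by 0.6 kcal/mol at most; where the gap is called at M06-2X/def2-TZVP, in 319 pairs, the order holds at ωB97M-V/def2-TZVP in 273, turns in none and is too close to call in 46; the count holds this pair too.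

Should a further pair of this class come up, the gap at M06-2X/def2-TZVP stands for the gap at ωB97M-V/def2-TZVP, give or take 0.6 kcal/mol in eight cases of ten; a single barrier moves further, though by less than twice as much: 0.5 kcal/mol in the median against 0.3 kcal/mol; the 0.6 kcal/mol comes from the spread of the gaps' moves and holds nothing of the error of either level.

This pair's own move of the gap, 0.6 kcal/mol, lies within the 0.6 kcal/mol of eight in ten; at M06-2X/def2-TZVP the two are too close to call; at ωB97M-V/def2-TZVP the 2-furyl member has the lower barrier.

How often such an estimate holds was counted on some computed cases of the class; for further cases it may hold less often.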